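`C[C:1]1=[C:2](c2cccc(C(F)(F)F)c2)[O:5][C:6](=[O:10])[C:9]1=[O:7]`

A: Start with the groups. C1 carries a methyl group, and C2 carries an aryl ring with a trifluoromethyl group. O5 links C2 to C6, C6 is bonded to C9, and C9 is bonded to C1. O10 is the carbonyl oxygen on C6, and O7 is the carbonyl oxygen on C9. The reactant is a five-membered ring. The step as drawn: `C[C:1]1=[C:2](c2cccc(C(F)(F)F)c2)[O:5][C:6](=[O:10])[C:9]1=[O:7]>>C[C:1]([C:2](c1cccc(C(F)(F)F)c1)=[O:5])=[C:9]=[O:7].[C-:6]#[O+:10]`

B: What has to change?

A: O5-C6 breaks and C6-C9 breaks, and C6 leaves with O10 as carbon monoxide. O5-C2 rises to a double bond, C1-C2 drops to a single bond, C9-C1 rises to a double bond, and C6-O10 rises to a triple bond.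

A: As drawn, from left to right, this step is a loss of carbon monoxide from a furan-2,3-dione to an alpha-oxoketene.

B: What would one expect from the structures alone?

A: The forecaster reasoned that two adjacent carbonyls inside a small ring would lower the cost of breaking it. It reasoned that the release of carbon monoxide would partly pay for the bonds lost. The forecaster judged that trading two sigma bonds for two pi bonds would leave the step uphill in electronic energy. It expected the reactive ketene product to add to that cost.

B: How high is the climb?

A: Energies are given in electronic energy at ωB97M-V/def2-TZVP//B3LYP-D3(BJ)/def2-SVP in the gas phase, unless something else is named, and a barrier is counted from the reactant at its lowest located minimum. The calculation arrives at a barrier in electronic energy above the reactant at its lowest located minimum at ωB97M-V/def2-TZVP//B3LYP-D3(BJ)/def2-SVP in the gas phase that comes to 32.7 kcal/mol.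

A: The blind forecast of 31.0 kcal/mol for the barrier in electronic energy above the reactant at its lowest located minimum at ωB97M-V/def2-TZVP//B3LYP-D3(BJ)/def2-SVP in the gas phase lies 1.7 kcal/mol under the calculated value and counts as a hit.

B: That is the bare electronic energy. What comes next?

A: With zero-point energy, the step has a barrier in electronic energy with zero-point energy above the reactant at its lowest located minimum at ωB97M-V/def2-TZVP//B3LYP-D3(BJ)/def2-SVP in the gas phase that comes to 29.7 kcal/mol. Enthalpy brings a barrier in enthalpy above the reactant at its lowest located minimum at ωB97M-V/def2-TZVP//B3LYP-D3(BJ)/def2-SVP in the gas phase that comes to 30.5 kcal/mol.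

B: And the free energy?

A: The free energy of activation is the difference in free energy between the transition state and the reactant. The harmonic treatment gives a barrier in free energy (harmonic, 1 atm) above the reactant at its lowest located minimum at ωB97M-V/def2-TZVP//B3LYP-D3(BJ)/def2-SVP in the gas phase that comes to 29.0 kcal/mol. The other standard state gives a barrier in free energy (harmonic, 1 M) above the reactant at its lowest located minimum at ωB97M-V/def2-TZVP//B3LYP-D3(BJ)/def2-SVP in the gas phase that comes to 29.0 kcal/mol. The low-mode treatment gives a barrier in free energy (low modes after Grimme, 1 atm) above the reactant at its lowest located minimum at ωB97M-V/def2-TZVP//B3LYP-D3(BJ)/def2-SVP in the gas phase that comes to 29.2 kcal/mol. Its counterpart in the other standard state is a barrier in free energy (low modes after Grimme, 1 M) above the reactant at its lowest located minimum at ωB97M-V/def2-TZVP//B3LYP-D3(BJ)/def2-SVP in the gas phase that comes to 29.2 kcal/mol.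

B: What do other levels give on the same geometries?

A: The barrier in electronic energy above the reactant at its lowest located minimum in the gas phase, always with the saddle point and the minima on both sides as optimised at B3LYP-D3(BJ)/def2-SVP, comes to 35.2 kcal/mol at B3LYP-D3(BJ)/def2-SVP, 35.9 kcal/mol at M06-2X/6-31G(d), 42.0 kcal/mol at PBE0-D3(BJ)/def2-SVP, 38.6 kcal/mol at PBE0-D3(BJ)/def2-TZVP and 32.7 kcal/mol at ωB97M-V/def2-TZVP.

B: And against the level of the geometry itself?

A: Set against B3LYP-D3(BJ)/def2-SVP, M06-2X/6-31G(d)//B3LYP-D3(BJ)/def2-SVP moves the barrier, counted from the reactant at its lowest located minimum, by 0.7 kcal/mol, which counts as about the same, both in electronic energy in the gas phase. Set against B3LYP-D3(BJ)/def2-SVP, PBE0-D3(BJ)/def2-SVP//B3LYP-D3(BJ)/def2-SVP raises the barrier, counted from the reactant at its lowest located minimum, by 6.8 kcal/mol, both in electronic energy in the gas phase. Set against B3LYP-D3(BJ)/def2-SVP, PBE0-D3(BJ)/def2-TZVP//B3LYP-D3(BJ)/def2-SVP raises the barrier, counted from the reactant at its lowest located minimum, by 3.4 kcal/mol, both in electronic energy in the gas phase.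

B: What does a continuum medium do?

A: Going from the gas phase to a conductor-like polarizable continuum model of toluene at B3LYP-D3(BJ)/def2-SVP, in electronic energy, raises the barrier, counted from the reactant at its lowest located minimum, by 1.6 kcal/mol. Going from the gas phase to the SMD (solvation model based on density) continuum model of toluene at B3LYP-D3(BJ)/def2-SVP, in electronic energy, raises the barrier, counted from the reactant at its lowest located minimum, by 2.8 kcal/mol. Going from the gas phase to a conductor-like polarizable continuum model of acetonitrile at B3LYP-D3(BJ)/def2-SVP, in electronic energy, raises the barrier, counted from the reactant at its lowest located minimum, by 3.1 kcal/mol. Going from the gas phase to the SMD (solvation model based on density) continuum model of acetonitrile at B3LYP-D3(BJ)/def2-SVP, in electronic energy, raises the barrier, counted from the reactant at its lowest located minimum, by 4.4 kcal/mol.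

B: Where does the step lead?

A: The step has a 17.0 kcal/mol reaction energy in electronic energy between the minima at the two ends of the path at ωB97M-V/def2-TZVP//B3LYP-D3(BJ)/def2-SVP in the gas phase. The path shows a 25.0 kcal/mol reaction energy in electronic energy between the minima at the two ends of the path at B3LYP-D3(BJ)/def2-SVP in the gas phase. The calculation adds a 16.2 kcal/mol reaction energy in electronic energy between the separate, relaxed molecules of the two sides at ωB97M-V/def2-TZVP//B3LYP-D3(BJ)/def2-SVP in the gas phase. The blind forecast of 7.0 kcal/mol for the reaction energy in electronic energy between the separate, relaxed molecules of the two sides at ωB97M-V/def2-TZVP//B3LYP-D3(BJ)/def2-SVP in the gas phase lies 9.2 kcal/mol under the calculated value.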